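What has to happen to the bonds in `COC(=O)[C:1]1=[CH:6][C@@H:9]2[C@@](C)(F)C[C@H:5]1[O:4][C:7]2=O>>COC(=O)[C:1]1=[CH:5]C[C@](C)(F)[CH:9]=[CH:6]1.O=[C:7]=[O:4]`?

C9-C7 and C5-O4 have to break, and the bonds to be made are second bonds between atoms that are already joined. As drawn, from left to right, this step is a retro-Diels-Alder loss of carbon dioxide from the bicyclic adduct of a 2-pyrone and an alkene.

The reactant is built on a six-membered carbocycle that runs through C1, C6, C9, a quaternary carbon, a methylene carbon and C5. C1 and C6 share the double bond of this ring; C1 bears the methyl ester group and C6 a hydrogen. The quaternary carbon, bonded to C9, bears a methyl group and a fluorine atom. C5 and C9 are the two bridgeheads, each with one hydrogen, and a bridge of two atoms spans them: C5 is bonded to O4, O4 to C7, and C7 to C9. C7 also carries the carbonyl oxygen, so the bridge is a lactone.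

That bridge leaves as carbon dioxide, in which O4-C7 rises to a double bond. The carbocycle that remains holds two new double bonds: C1-C5 rises to a double bond and C9-C6 rises to a double bond, while C6-C1 drops to a single bond. C5 and C9 are now alkene carbons bearing one hydrogen each, and the ester group now stands on a carbon of the diene.

Gas phase, electronic energies, barriers from the reactant at its lowest located minimum; the geometries come from B3LYP-D3(BJ)/def2-SVP. At B3LYP-D3(BJ)/def2-SVP this step's barrier is 31.6 kcal/mol, at B3LYP-D3(BJ)/def2-TZVP 29.2 kcal/mol: a move by -2.4 kcal/mol. Over 244 steps of the class, computed alike, that change has a median of -2.4 kcal/mol; its middle eight tenths run from -3.0 kcal/mol to -1.9 kcal/mol: this step lies inside that span. Take the barrier at B3LYP-D3(BJ)/def2-SVP of a next step computed alike and add the median of its class; the barrier at B3LYP-D3(BJ)/def2-TZVP should lie within 0.6 kcal/mol of that: the sum lay that near in eight of ten or more of the steps counted. This step's own barriers, 31.6 kcal/mol at B3LYP-D3(BJ)/def2-SVP and 29.2 kcal/mol at B3LYP-D3(BJ)/def2-TZVP, differ by 2.4 kcal/mol; the class's median added gives a sum of 29.2 kcal/mol, 0.0 kcal/mol away: within the allowance. This step belongs to the 244 steps counted. B3LYP-D3(BJ)/def2-TZVP puts this step's barrier too low: on the same geometries ωB97M-V/def2-TZVP gives 38.0 kcal/mol.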